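Start with the groups at the reacting atoms, straight from the drawing: bromine on the nitrile oxide carbon, a methyl group on the imine nitrogen, and a hydrogen and a methyl-bearing phenyl ring on the imine carbon: `Br[C:6]#[N+:8][O-:9].Cc1cccc(/[CH:5]=[N:2]/C)c1>>Cc1cccc([C@@H:5]2[O:9][N:8]=[C:6](Br)[N:2]2C)c1`. As drawn, from left to right, this step is a 1,3-dipolar cycloaddition of a nitrile oxide to an imine.

The nitrile oxide is a chain of four atoms: bromine, C6, N8, O9. C6 bears the bromine and is triply bonded to N8. N8 carries the formal plus charge, O9 carries the formal minus charge, and a single bond joins them as drawn. The imine has its double bond between C5 and N2. C5 bears one hydrogen and the aryl ring, and the methyl group on that ring stands meta to C5. N2 bears the other methyl group. Neither methyl group has a bond that changes in this step.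

Two bonds form, each joining an end of the nitrile oxide to an end of the imine: C6-N2 joins the nitrile oxide carbon to the imine nitrogen, and O9-C5 joins the oxygen to the imine carbon. C6-N8 drops from a triple to a double bond. N2-C5 drops to a single bond. O9-N8 is drawn as a single bond on both sides of the arrow. The product is neutral at N8 and O9, with no formal charges left. What is new in it is a ring made of C5, O9, N8, C6 and N2. Bromine stays on C6, and C5, with its hydrogen and aryl ring, is now a stereocentre drawn with one configuration.

On geometries from B3LYP-D3(BJ)/def2-SVP throughout: electronic energies in the gas phase, with barriers from the separated molecules. -2.7 kcal/mol: by so much this step's barrier moves from M06-2X/def2-TZVP, 10.9 kcal/mol, to ωB97M-V/def2-TZVP, 8.2 kcal/mol. Eight of ten of the 57 steps of its class computed alike show a move between -3.3 kcal/mol and -1.6 kcal/mol, with a median of -2.5 kcal/mol: this step lies inside that span. What to allow for on a next step of this class computed alike: 0.9 kcal/mol around the barrier at M06-2X/def2-TZVP with the class's median added, as in eight of ten or more of these steps. For this step the sum is 8.4 kcal/mol and the barrier at ωB97M-V/def2-TZVP 8.2 kcal/mol: 0.2 kcal/mol apart, within the allowance; with nothing added the two barriers lie 2.7 kcal/mol apart; this step is one of the 57 steps counted.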